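You asked what this palladium complex does next, and the answer begins with the groups beside the metal: `[Pd:6](<-[C:5]1N(c2c(cccc2C(C)C)C(C)C)C=CN1c1c(C(C)C)cccc1C(C)C)([Cl:1])[CH2:3][CH2:4]c1n(c(-c2c(cccc2F)F)cn1)-c1ccccc1Cl>>[PdH:6]<-1([Cl:1])(<-[C:5]2N(c3c(cccc3C(C)C)C(C)C)C=CN2c2c(C(C)C)cccc2C(C)C)<-[CH:4](c2ncc(-c3c(F)cccc3F)n2-c2ccccc2Cl)=[CH2:3]1`

At the start Pd6 carries a bis(diisopropylphenyl) imidazolylidene carbene and chloride. The remaining group on the metal is an alkyl chain: C3 sits on Pd6 and carries C4, and C4 bears H4 and an imidazole ring. C4 joins that ring at the carbon between its nitrogens. One of those nitrogens carries a chlorophenyl group with its chlorine beside the point of attachment. The ring carbon next to that nitrogen carries a difluorophenyl group, with a fluorine on each flank of the link. Both energies and geometries are those of a neural network potential, OrbMol v2. Before following any atoms, learn to read the end form. Arrows mark atoms through which ligands lend electrons to the metal, and arrows from neighbouring carbons stand for one side-on hold. Now we can name the event. In kind, the step is a beta-hydride elimination at palladium. In the drawing Pd6-H4 forms while C4-H4 breaks; C4 joins Pd6 as part of the bound alkene. The aryl groups and both rings stay attached throughout, and our attention belongs on the atoms around Pd6.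

Does H4 already feel the metal before the step begins? The drawing omits it, but at the start H4 and C4 are already held by Pd6, an agostic contact. Which groups face each other across Pd6? On Pd6, C3 lies opposite C5 at the start and the former H4 opposite Cl1 at the end, and no rearranged form was calculated.

Let us walk through the first minimum, the transition state and the second minimum in turn. How does the hydrogen travel from carbon to metal? In the first minimum C4-H4 is 1.23 Å, at the transition state 1.61 Å, and Pd6-H4 is 1.56 Å in the transition structure and 1.54 Å in the second minimum. What happens to C4 on the metal? In the first minimum Pd6-C4 is 2.25 Å, at the transition state 2.21 Å. What happens to the chain that carries it? Pd6-C3 passes from 2.01 Å through 2.11 Å at the saddle point to 2.26 Å, and C3-C4 goes from 1.48 Å through 1.41 Å at the transition state to 1.36 Å. What do the groups that stay on the metal do meanwhile? At the transition state Pd6-C5 stands at 2.05 Å; it is 2.09 Å in the first minimum and 1.98 Å in the second minimum. Pd6-Cl1 is 2.33 Å in the first minimum, 2.38 Å at the saddle point and 2.42 Å in the second minimum.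

Now turn to the energies, and note where they come from. OrbMol v2 imitates ωB97M-V/def2-TZVPD, and a small network taught at that level on like steps corrected its electronic energies. Zero-point energy is not part of the electronic energies, and a hydrogen moves in this step. The measure is gas-phase electronic energy, from the starting form. The hydrogen transfer needs a climb of 1.2 kcal/mol to the saddle point. The barrier comes from one initial conformer. The step ends 5.6 kcal/mol below its start. One barrier of the step, forward or back, is near the error of the method.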